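Here is the reaction as drawn, and your task is to find the bonds that have to break: `N#Cc1ccccc1-[c:7]1[n:9][s:1][c:5](=O)[o:2]1>>N#Cc1ccccc1[C:7]#[N+:9][S-:1].O=[C:5]=[O:2]`. You can see that C7-O2 breaks and that S1-C5 breaks, and you will find no new pair of atoms bonded on the right-hand side. One molecule goes in, and two come out.

Now read the left-hand side with care. The reactant `N#Cc1ccccc1-[c:7]1[n:9][s:1][c:5](=O)[o:2]1` has a five-membered ring that holds a carbonyl group, and that ring is joined to a benzene ring with a cyano group. Walk round the ring with me: C7, N9, S1, C5, O2, and back to C7. The carbonyl carbon is C5, and the benzene ring is bonded to C7. Now the right-hand side. In `N#Cc1ccccc1[C:7]#[N+:9][S-:1]` you have C7 joined to N9 by a triple bond and S1 sitting on N9, with a formal plus charge on N9 and a formal minus charge on S1. The other product, `O=[C:5]=[O:2]`, holds C5 and O2. The benzene ring and the cyano group are drawn alike on both sides. Your attention belongs on the labelled atoms.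

The step drawn here, read from left to right, is a loss of carbon dioxide from a 1,3,4-oxathiazol-2-one to a nitrile sulfide.

Two conventions will carry you along the path. Unless the sentence names something else, read every energy as electronic energy at B3LYP-D3(BJ)/def2-SVP in the gas phase and every barrier as measured from the minimum at the reactant end of the path. As for the bonds, the charges are IAO charges and the bond orders are of Wiberg's kind, in the IAO basis.

Take C7-O2 and S1-C5 as the two bonds to watch. 1% into the stretch of the path in which the bonds change, the electronic energy at B3LYP-D3(BJ)/def2-SVP in the gas phase stands at 5.2 kcal/mol above the minimum at the reactant end of the path; C7-O2 is 1.44 Å long (bond order 0.97), S1-C5 is 1.85 Å long (0.98).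

Where does the transition state lie? 48% of the stretch of the path in which the bonds change lies before the transition state. How high is it? The calculation finds a 33.3 kcal/mol barrier in electronic energy above the minimum at the reactant end of the path at B3LYP-D3(BJ)/def2-SVP in the gas phase. Beside it stands a 41.3 kcal/mol barrier in electronic energy above the minimum at the reactant end of the path at ωB97M-V/def2-TZVP//B3LYP-D3(BJ)/def2-SVP in the gas phase.

Do C7-O2 and S1-C5 change together or one after the other? Along the path C7-O2 changes before S1-C5. Where along the stretch is each of them half changed? C7-O2 is half changed at 33% of the stretch of the path in which the bonds change, and S1-C5 is half changed at 48% of that stretch. Which of the two has come further at the transition state? At the transition state, S1-C5 is less advanced than C7-O2. And how far have the bond changes come there as a whole? Judged by how far the bond changes have come at the transition state, 61% on average (under 40% early, over 60% late), the transition state is late; the per cent of the stretch says where it lies on the way, which is another measure. Along the path the bonds change in one stage.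

Look again at C7-O2 and S1-C5. 50% into the stretch of the path in which the bonds change, the electronic energy at B3LYP-D3(BJ)/def2-SVP in the gas phase stands at 33.3 kcal/mol above the minimum at the reactant end of the path; C7-O2 is 2.05 Å long (bond order 0.27), S1-C5 is 2.21 Å long (0.50). The path goes on beyond the point at 50% of that stretch: the energy there is still 26.8 kcal/mol above the minimum at the product end of the path. The step as drawn comes with a reaction energy of 6.5 kcal/mol in electronic energy between the minima at the two ends of the path at B3LYP-D3(BJ)/def2-SVP in the gas phase. B3LYP-D3(BJ)/def2-SVP puts this step's reaction energy too low: on the same geometries ωB97M-V/def2-TZVP gives +16.1 kcal/mol.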